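I look at the left side of `C[C:2]#[N+:3][C-:1](C#N)[CH:8]=[C:9](C)[CH3:7]>>C/[CH:2]=[N:3]/[C:1](C#N)=[CH:8]\[C:9](C)=[CH2:7]` and read the groups. C2 carries a methyl group and is triply bonded to N3, which bears the formal plus charge. C1 bears the formal minus charge. It also carries a cyano group and a vinyl group, whose inner carbon is C8. The far vinyl carbon, C9, holds two methyl groups, and C7 is one of them. H7 is a hydrogen of that methyl group. Now the right side. H7-C2 forms and H7-C7 breaks. C7-C9 rises to a double bond. C8-C1 rises to a double bond. C9-C8 drops to a single bond. N3-C2 is drawn double here, and the formal charges are gone.

The step drawn here, read from left to right, is a [1,6] shift of hydrogen from a methyl group, cis to the dipole on the far carbon of the vinyl group, to the nitrile carbon of a C-vinyl nitrile ylide, giving a 2-azatriene.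

I have four questions. How high is the saddle point? How far does that number move when I change the level on the same geometries? How far does it move in a continuum medium? Where does the step end?

I fix my convention now: what follows is electronic energy at ωB97M-V/def2-TZVP on geometries from B3LYP-D3(BJ)/def2-SVP in the gas phase, with each barrier counted from the reactant at its lowest located minimum, wherever nothing else is named. For the passage of H7 from C7 to C2, the calculation gives a barrier of 14.4 kcal/mol above the reactant at its lowest located minimum, in electronic energy at ωB97M-V/def2-TZVP//B3LYP-D3(BJ)/def2-SVP in the gas phase.

Next I hold the structures fixed and swap the level. On the geometries optimised at B3LYP-D3(BJ)/def2-SVP, the saddle point's and those of the minima on both sides, the barrier in electronic energy above the reactant at its lowest located minimum in the gas phase comes to 12.4 kcal/mol at B3LYP-D3(BJ)/def2-SVP, 12.3 kcal/mol at B3LYP-D3(BJ)/6-31G(d), 11.0 kcal/mol at PBE0-D3(BJ)/def2-SVP, 11.5 kcal/mol at PBE0-D3(BJ)/def2-TZVP and 14.4 kcal/mol at ωB97M-V/def2-TZVP.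

I take each shift against the geometry's own level, starting with a change of basis alone. Going from B3LYP-D3(BJ)/def2-SVP to B3LYP-D3(BJ)/6-31G(d)//B3LYP-D3(BJ)/def2-SVP, in electronic energy in the gas phase, moves the barrier, counted from the reactant at its lowest located minimum, by 0.1 kcal/mol: the two values count as about the same. Then I swap the functional: going from B3LYP-D3(BJ)/def2-SVP to PBE0-D3(BJ)/def2-SVP//B3LYP-D3(BJ)/def2-SVP, in electronic energy in the gas phase, lowers the barrier, counted from the reactant at its lowest located minimum, by 1.4 kcal/mol. Same starting point, other basis again: going from B3LYP-D3(BJ)/def2-SVP to PBE0-D3(BJ)/def2-TZVP//B3LYP-D3(BJ)/def2-SVP, in electronic energy in the gas phase, moves the barrier, counted from the reactant at its lowest located minimum, by 0.9 kcal/mol: the two values count as about the same.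

I turn to the continuum media now. At B3LYP-D3(BJ)/def2-SVP, in electronic energy, a conductor-like polarizable continuum model of acetonitrile in place of the gas phase moves the barrier, counted from the reactant at its lowest located minimum, by 0.1 kcal/mol: the two values count as about the same. I try the other model of that solvent: at B3LYP-D3(BJ)/def2-SVP, in electronic energy, the SMD (solvation model based on density) continuum model of acetonitrile in place of the gas phase moves the barrier, counted from the reactant at its lowest located minimum, by 0.2 kcal/mol: the two values count as about the same. Now the other solvent: at B3LYP-D3(BJ)/def2-SVP, in electronic energy, a conductor-like polarizable continuum model of toluene in place of the gas phase moves the barrier, counted from the reactant at its lowest located minimum, by 0.0 kcal/mol: the two values count as about the same. Its second model comes next: at B3LYP-D3(BJ)/def2-SVP, in electronic energy, the SMD (solvation model based on density) continuum model of toluene in place of the gas phase moves the barrier, counted from the reactant at its lowest located minimum, by 0.5 kcal/mol: the two values count as about the same.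

That leaves the end of the path. The step shows a reaction energy that comes to -21.4 kcal/mol between the minima at the two ends of the path, in electronic energy at B3LYP-D3(BJ)/def2-SVP in the gas phase. The path shows a reaction energy that comes to -26.1 kcal/mol between the minima at the two ends of the path, in electronic energy at ωB97M-V/def2-TZVP//B3LYP-D3(BJ)/def2-SVP in the gas phase.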